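Here is the compound we talked about: `Clc1cc2c(cc(cc2)S(=O)(CCC(=O)[N:3]2[CH2:4][CH2:1][CH:2]([CH2:8][CH2:5]2)[c:7]2[cH:6]nc(C)[nH]2)=O)cc1`. Start at the chlorine on the naphthalene and walk across that ring system to the sulfonyl group, which sits on the far ring. From the sulfur, a chain of methylene groups runs to a carbonyl, and the carbonyl carbon is bonded to N3, the nitrogen of the ring we care about. Go on round that ring and you reach C2, which holds the imidazole at C7, with a methyl group on the carbon between its nitrogens. The atoms that move are C8-C5-N3-C4-C1-C2, the whole ring. The step is a piperidine ring moving out of its chair. The chair is the one in which C7 on C2 is axial. A chair with an axial group need not be the lower of the ring's two chairs. Behind geometries and energies stands the neural network potential OrbMol v2.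

The forecaster began at N3, reasoning that the acyl group left it flat and amide-like, which took away some torsional cost and made the ring a little easier to distort than a plain cyclohexane. The carbonyl substituent, tied into the plane at N3, was thought to press mildly on the hydrogens of C4 and C5, yet to change little along the motion. The forecaster's key point was the start: with the imidazole axial on C2, contacts between C7 and the axial hydrogens on C4 and C5 already strained the chair, though the flattened nitrogen softened them. Moving toward a twist-boat was taken to let the substituent swing pseudo-equatorial and relieve that strain, which put both the barrier and the end energy below those of an unsubstituted ring. The transition region was pictured as a half-chair-like form with eclipsing around C1-C2 and C2-C8, well above the start, and the twist-boat was placed above the start as well. The sulfonyl chain and the naphthalene were dismissed as remote, adding only noise, apart from weak contacts the imidazole hydrogen might find with polar groups in the gas phase.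

Now for what the calculation found. A chair lies at the start and a twist-boat at the end. The scale is gas-phase electronic energy, from the starting form, unless noted. The ring crosses a 3.2 kcal/mol barrier in electronic energy. The barrier rests on a single starting conformer. The same crossing costs a barrier of 3.4 kcal/mol in free energy at 298 K, low modes treated after Grimme. The guess for the barrier in electronic energy, 8.5 kcal/mol, proved 5.3 kcal/mol too high. The end lies 4.2 kcal/mol below the start in electronic energy. That leaves 7.4 kcal/mol in electronic energy for the reverse step. The free energy of the step at 298 K comes to -2.2 kcal/mol. On the end minus the start in electronic energy the forecaster gave 3.5 kcal/mol, which is 7.7 kcal/mol too high. In the chair the total of the bond angles around N3 is about 360°, at the transition state 360°, in the twist-boat about 355°. The potential imitates ωB97M-V/def2-TZVPD. The group joined through C7-C2 turns as well. This is the first leg of a ring inversion; the way on to the other chair was not computed.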